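The bonds to be made and broken in `COC(OC)[CH2:2][C:9](C)(C)[S@:8](C)=[O:3]>>COC(OC)[CH:2]=[C:9](C)C.C[S:8][OH:3]` are three: H2-O3 forms, while H2-C2 and C9-S8 break. The step drawn here, read from left to right, is a sulfoxide syn elimination. The reactant, `COC([CH2:2][C:9](C)(C)[S@:8](C)=[O:3])OC`, is an open chain with a dimethyl acetal at one end and a sulfoxide at the other. Its S8 is a stereocentre bearing O3, a methyl group and C9. C9 carries two methyl groups as well as S8 and is bonded to C2, a methylene carbon whose hydrogens are H2 and one unlabelled atom. The other neighbour of C2 is the acetal carbon, which holds two methoxy groups and one hydrogen. C2-C9 rises to a double bond. In the alkene `COC([CH:2]=[C:9](C)C)OC`, C2 bears the acetal carbon and one hydrogen, and C9 bears the two methyl groups. The second product, `C[S:8][OH:3]`, has S8 bonded to its methyl group and to O3, with the former H2 on O3; the sulfur-oxygen bond, drawn double in the reactant, is drawn single here. Every structure stays as optimised in the gas phase; a solvent model changes the energy alone; barriers are told in electronic energy, at B3LYP-D3(BJ)/def2-SVP; a barrier is counted from the reactant at its lowest located minimum. From the gas phase to a conductor-like polarizable continuum model of toluene this step's barrier goes from 21.3 kcal/mol to 22.4 kcal/mol; the shift with the change of medium is +1.1 kcal/mol. Taking the 106 counted steps of the class together, the same change of medium shifts the barrier by +1.1 kcal/mol in the median, and by +0.4 kcal/mol to +1.6 kcal/mol in eight of ten; this step, itself counted, lies within that span. If a further step of this class is in question, to get the barrier in the conductor-like model of toluene, add 1.1 kcal/mol to the one in the gas phase; the margin that goes with the estimate is 0.7 kcal/mol, the farthest that the span runs from its median; the margin speaks of the shift alone and leaves open whether the continuum model is right; at 0.7 kcal/mol the margin is over half of the median's 1.1 kcal/mol: the rule says which way the barrier shifts rather than how far. For the step at hand, 21.3 kcal/mol plus 1.1 kcal/mol gives 22.4 kcal/mol, the very value computed in the conductor-like model of toluene, to the tenth; had nothing been added, 1.1 kcal/mol would lie between the two. B3LYP-D3(BJ)/def2-SVP puts this step's gas-phase barrier too low: on the same geometries ωB97M-V/def2-TZVP gives 33.0 kcal/mol.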